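`O=C(c1cccc([C:5]#[N+:1][S-:2])c1)C(F)(F)F.C[CH:8]=[CH2:6]`

A benzene ring sits on C5 and a methyl group sits on C8 in the reaction as drawn, `O=C(c1cccc([C:5]#[N+:1][S-:2])c1)C(F)(F)F.C[CH:8]=[CH2:6]>>C[C@@H:8]1[C:5](c2cccc(C(=O)C(F)(F)F)c2)=[N:1][S:2][CH2:6]1`.

The step drawn here, read from left to right, is a 1,3-dipolar cycloaddition of a nitrile sulfide to an alkene.

What does the first molecule bring? In `O=C(c1cccc([C:5]#[N+:1][S-:2])c1)C(F)(F)F` the reacting atoms form a chain of three: C5 is joined to N1 by a triple bond, and N1 is joined to S2 by a single bond. N1 carries a formal positive charge and S2 a formal negative charge. C5 bears no hydrogen, and its one further neighbour is a carbon of the benzene ring. S2 has N1 as its one neighbour. Meta to C5 on that ring stands a trifluoroacetyl group, a ketone carbonyl that carries a trifluoromethyl group.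

What does the second molecule bring? Propene, `[CH2:6]=[CH:8]C`, brings C8 and C6, joined by a double bond. C8 bears the methyl group and one hydrogen. C6 is the methylene end, with two hydrogens.

Which bonds form? Two bonds form. C5-C8 joins the carbon of the chain to the alkene carbon that bears the methyl group, and S2-C6 joins the sulfur to the methylene end. The two ends of the chain take one new bond each, and N1 in its middle takes none.

Which bonds keep their atoms and change their order? C8-C6, a double bond in propene, drops to a single bond. C5-N1, a triple bond on the left, is a double bond on the right.

What is new in the product? `C[C@H:8]1[CH2:6][S:2][N:1]=[C:5]1c1cccc(C(=O)C(F)(F)F)c1` holds a new five-membered ring, closed through the nitrogen and the sulfur. C8 is now a stereocentre, drawn as one configuration. N1 and S2 carry no formal charge.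

Counted from the separated molecules; in this class two molecules meet at the saddle point; all at B3LYP-D3(BJ)/def2-SVP in the gas phase, the geometries and harmonic frequencies too. The energy that vibrations keep at absolute zero, the zero-point energy, differs between starting point and saddle point: that difference is added. 4.8 kcal/mol in electronic energy, 5.9 kcal/mol with zero-point energy: a correction of +1.1 kcal/mol. 491 reactions of the class are counted: their median correction is +1.0 kcal/mol, and four of five run from +0.7 kcal/mol to +1.3 kcal/mol. A margin of 0.3 kcal/mol around the electronic barrier plus 1.0 kcal/mol took in at least four in five of these reactions: keep it for a further reaction. Here: 4.8 kcal/mol plus 1.0 kcal/mol makes 5.8 kcal/mol, against 5.9 kcal/mol computed: 0.1 kcal/mol apart, inside the margin.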